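Read as drawn, `O=[S@@:9]1[CH2:6][CH:7]=[CH:8][CH2:1][O:4]1` is a six-membered ring: S9 bears the exocyclic oxygen and is bonded to O4 and C6, C6 to C7, C7 by a double bond to C8, C8 to C1, and C1 back to O4. The other member, `O=[S@:9]1[CH2:6][C:7](c2ccoc2)=[CH:8][CH2:1][O:4]1`, differs in one place, with a 3-furyl group on C7 where the parent carries a hydrogen. The step itself is drawn as `O=[S@@:9]1[CH2:6][CH:7]=[CH:8][CH2:1][O:4]1>>O=[S:9]=[O:4].[CH2:6]=[CH:7][CH:8]=[CH2:1]`. The ring opens at two bonds: C6-S9 breaks and C1-O4 breaks. In the same step C6-C7 rises to a double bond, C8-C1 rises to a double bond, C7-C8 drops to a single bond and O4-S9 rises to a double bond, leaving sulfur dioxide and a diene. So the varied group stands on a reacting atom: C7 keeps its two ring neighbours, yet both of its ring bonds change order.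

From the structures alone, the furan ring on C7 would be expected to conjugate with the developing diene. The forecaster reasoned that the group would delocalize whatever would build up on the C6 to C7 fragment as the carbon-sulfur bond stretches. A hydrogen would offer none of this. The forecaster expected the 3-furyl member to have the lower barrier, and it also guessed the size of the gap.

The level is ωB97M-V/def2-TZVP//B3LYP-D3(BJ)/def2-SVP in the gas phase and the energies are given in electronic energy, unless something else is named; a barrier is counted from the reactant at its lowest located minimum. On the direction of the effect, the blind forecast that the 3-furyl member would have the lower barrier holds: the barrier in electronic energy above the reactant at its lowest located minimum at ωB97M-V/def2-TZVP//B3LYP-D3(BJ)/def2-SVP in the gas phase for the 3-furyl member, 23.8 kcal/mol, is lower than that for the hydrogen member, 26.0 kcal/mol. The blind forecast of 2.0 kcal/mol for the gap by which the 3-furyl member would lie below the other, both barriers taken in electronic energy above the reactant at its lowest located minimum at ωB97M-V/def2-TZVP//B3LYP-D3(BJ)/def2-SVP in the gas phase, came out 0.2 kcal/mol too small, which counts as a hit. Read from one member to the other in the calculation, the barrier in electronic energy above the reactant at its lowest located minimum at ωB97M-V/def2-TZVP//B3LYP-D3(BJ)/def2-SVP in the gas phase of the 3-furyl member lies 2.2 kcal/mol below that of the hydrogen member.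

The two transition states come next. The group stands on C7, and C6 is its neighbour in the ring. The bond to ask about next is C6-S9. In the optimised structures, C6-S9 at the transition state of the hydrogen member, 2.30 Å, is longer than that bond at the transition state of the 3-furyl member, 2.17 Å. C1 stands beyond C8 on the other side of C7, and the bond there is C1-O4. At that bond, C1-O4 at the transition state of the hydrogen member, 1.95 Å, is shorter than that bond at the transition state of the 3-furyl member, 2.01 Å.

The bond orders are of Wiberg's kind, in the IAO basis, at B3LYP-D3(BJ)/def2-SVP. Turning to how far the breaking bonds have come, the mean share of their change in bond order that the two breaking bonds have made at the transition state of the hydrogen member, 56%, and that at the transition state of the 3-furyl member, 56%, are about the same. How evenly the bonds change is the next question, and here the synchronicity at the transition state of the hydrogen member, 0.99, is larger than that at the transition state of the 3-furyl member, 0.88. For the position of the saddle point on the path, the transition state is central in both members. Where the step ends, the reaction energy in electronic energy between the separate, relaxed molecules of the two sides at ωB97M-V/def2-TZVP//B3LYP-D3(BJ)/def2-SVP in the gas phase for the 3-furyl member, 10.6 kcal/mol, is higher than that for the hydrogen member, 8.8 kcal/mol. The barriers can also be read at the level of the geometries, where the barrier in electronic energy above the reactant at its lowest located minimum at B3LYP-D3(BJ)/def2-SVP in the gas phase for the 3-furyl member, 20.3 kcal/mol, is lower than that for the hydrogen member, 21.5 kcal/mol.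

Does the barrier go along with the C1-O4 distance at the transition state in this pair? In this pair the lower barrier in electronic energy above the reactant at its lowest located minimum at ωB97M-V/def2-TZVP//B3LYP-D3(BJ)/def2-SVP in the gas phase goes with the longer C1-O4 distance at the transition state.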